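How high is the barrier for this step? Here it is on paper.

`[RhH2+:6]<-1<-2(<-[CH2:3]=[CH:4]1[C@H](c1c(Cl)cc(Cl)cc1)/C=C/c1ccccc1C(F)(F)F)(<-[OH]C)<-[P:5](CC[P:1]2(C)C)(C)C>>[RhH+:6]<-1(<-[OH]C)([C@H:4]([C@@H](/C=C/c2c(C(F)(F)F)cccc2)c2c(cc(cc2)Cl)Cl)[CH3:3])<-[P:1](CC[P:5]1(C)C)(C)C`

What happens here is an insertion of an alkene into one rhodium-hydrogen bond of a cationic dihydride. The ligands of Rh6 at the start include bis(dimethylphosphino)ethane and methanol. Rh6 also holds a second hydride and the alkene side-on through C3 and C4. C3 is the terminal carbon, and C4 carries a branched carbon bearing a dichlorophenyl ring and an alkenyl arm that ends in a trifluoromethylphenyl ring. The whole bears a single positive charge, and the counterion was left out. The origin of both geometries and energies is OrbMol v2, a neural network potential. The alkene starts lined up with the bond from Rh6 to H6, so no turn is in the barrier. This is a single step of the cycle, from a complex treated as already formed. One arrangement of the ligands was computed.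

Given the drawing, the kind of step and a note on the starting form, and no number, the forecaster took the metal for a cationic rhodium centre with two hydrides, a tight electron-rich diphosphine, a weakly held methanol and the side-on terminal alkene. It reasoned that the alkene already sat in line with the metal-hydrogen bond, leaving H6 only to slide from Rh6 onto C3 while C4 tightened its bond to the metal. Hydrides on such a centre migrated easily in its view, as the positive charge made the alkene a good acceptor and the other hydride and the phosphines loosened the bonds around the metal, and this pointed to a small barrier. Two things pushed the estimate up a little: the metal ended on the hindered internal carbon C4, whose branched group with its dichlorophenyl ring and styrenyl arm had to crowd toward the phosphine methyl groups, and the alkene had no chelating donor to help it, though the methanol could relax and the aryl ring could offer weak contacts. It judged the step exothermic or nearly so, as a strong carbon-hydrogen bond formed, and that favoured a fairly early saddle point. There it pictured Rh6-H6 stretched only a little, with the hydrogen still clearly on the metal while bridging toward C3.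

Now the calculation. OrbMol v2 imitates ωB97M-V/def2-TZVPD, and a small network taught at this level on similar steps corrected its electronic energies. The electronic energies include no zero-point energy, while a hydrogen moves in this step. Gas-phase electronic energy is meant, measured from the first minimum. The computed step has a 4.6 kcal/mol barrier. A single initial conformer underlies the barrier. On the barrier the forecaster gave 7.0 kcal/mol, which is 2.4 kcal/mol too high. The end lies at 0.4 kcal/mol against the start, which counts as level.

On to the geometry, starting with the atoms that do the work. C3-H6 forms while Rh6-H6 and Rh6-C3 turn into an agostic contact. At the top of the barrier Rh6-H6 measures 1.63 Å; it is 1.58 Å in the starting form and 1.83 Å in the final form. For Rh6-H6 in the transition state the forecast stood at 1.68 Å, 0.05 Å too long. Rh6-C3 is 2.26 Å in the starting form, 2.23 Å at the top of the barrier and 2.31 Å in the final form. C4-C3 is 1.37 Å in the starting form, 1.42 Å at the top of the barrier and 1.49 Å in the final form. Rh6-C4 moves from 2.16 Å at the top of the barrier to 2.07 Å in the final form. Then the diphosphine. At the top of the barrier Rh6-P5 stands at 2.32 Å; it is 2.37 Å in the starting form and 2.23 Å in the final form. Rh6-P1 reads 2.30 Å at the top of the barrier, against 2.25 Å in the starting form and 2.35 Å in the final form. The end drawing has C3 as a methyl group and C4 as the carbon bonded to Rh6. In the final form C3-H6 is 1.19 Å. The saddle-point length of C3-H6 is left out, as the method fixes it less well. At the end H6 and C3 are held by Rh6 in an agostic contact, which the drawing does not show.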